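The acetyl member: `CC(=O)c1ccc([N:4]([SiH3:2])[C:9](C)=[O:1])cc1>>CC(=O)c1ccc(/[N:4]=[C:9](\C)[O:1][SiH3:2])cc1`. The fluoro member: `C[C:9](=[O:1])[N:4](c1ccc(F)cc1)[SiH3:2]>>C/[C:9]([O:1][SiH3:2])=[N:4]\c1ccc(F)cc1`. Taken from left to right as drawn, each of the two reactions is a 1,3-shift of a silyl group from nitrogen to oxygen.

One group separates the two structures: the acetyl member has an acetyl group on the benzene ring where the fluoro member has a fluorine atom. This ring acetyl group is a second acetyl group in the acetyl member, apart from the one that holds C9. On the left-hand side of each reaction stands a silyl amide, in which N4 carries the ring, the silyl group and the carbonyl carbon C9. On the right-hand side stands its isomer, a silyl imidate, in which the silyl group is on O1 and C9 carries N4, O1 and a methyl group. Both reactions make the same bond changes. The right-hand side has the Si2-O1 bond, which is absent on the left, and the Si2-N4 bond is gone. N4-C9 rises to a double bond, and C9-O1 drops to a single bond. On both sides of each reaction the changed group stands away from these atoms, on the ring carbon opposite the one that carries N4.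

The four numbers rest on the structures optimised in the gas phase; neither the kind of energy nor the level changes: each number is an electronic reaction energy at B3LYP-D3(BJ)/def2-SVP; reaction energies are ranked with their signs, the more negative being the lower, and not ranked at 1.0 kcal/mol or less apart; either member's reaction energy is a difference between the reactant and the product, each at its lowest located minimum: right-hand side less left-hand side. In the gas phase the acetyl member shows a reaction energy of 1.7 kcal/mol, the fluoro member one of 3.1 kcal/mol; the two differ by 1.4 kcal/mol, with the acetyl member the lower. The reaction energies in a conductor-like polarizable continuum model of acetonitrile are 3.6 kcal/mol (the acetyl member) and 5.1 kcal/mol (the fluoro member): the acetyl member is lower in reaction energy by 1.5 kcal/mol. On paper, the fluoro member's reaction forwards and the acetyl member's backwards add up to an exchange, whose energy is the fluoro member's reaction energy less the acetyl member's. On going from the gas phase to the conductor-like model of acetonitrile the reaction energy of the acetyl member shifts by +1.9 kcal/mol, the one of the fluoro member by +2.0 kcal/mol; that takes the difference from +1.4 kcal/mol to +1.5 kcal/mol: a change of 0.1 kcal/mol. Within the class (216 counted pairs from 160 reactions), this change of medium shifts a reaction energy by 2.0 kcal/mol and the difference within a pair by 0.4 kcal/mol, median sizes; in eight pairs out of ten the difference changes by at most 0.6 kcal/mol; of 95 pairs with a lower member in the gas phase, that member is still the lower in the conductor-like model of acetonitrile in 68, the other one in none, and the call is too close in 27; this pair was itself counted for the class. If a further pair from the class is to be judged, take the difference in the conductor-like model of acetonitrile to be its value in the gas phase: within 0.6 kcal/mol of that value eight times out of ten; in 68 of the 95 ranked pairs the lower member stays the same; single reaction energies are shifted at least twice as much, 2.0 kcal/mol against 0.4 kcal/mol in the median; whether the continuum model is right in itself, these counts do not say. This pair's own difference changes by 0.1 kcal/mol between the two settings, within the rule's 0.6 kcal/mol; and the acetyl member keeps the lower reaction energy from the gas phase to the conductor-like model of acetonitrile.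

How often such an estimate holds was counted on some computed cases of the class; for further cases it may hold less often.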